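`C[C:6](=[CH2:1])[CH2:9][S@:3](C)=[N:2]C(=O)c1c(F)c(F)c(F)c(F)c1F`

Take the two bonds that have to change, C1-N2 to be made and C9-S3 to be broken, straight from the drawing: `C[C:6](=[CH2:1])[CH2:9][S@:3](C)=[N:2]C(=O)c1c(F)c(F)c(F)c(F)c1F>>C[C:6]([CH2:1][N:2](C(=O)c1c(F)c(F)c(F)c(F)c1F)[S:3]C)=[CH2:9]`. The step drawn here, read from left to right, is a [2,3] rearrangement of an allyl sulfilimine to an N-allyl sulfenamide.

In the starting material, S3 carries a methyl group, the methylene carbon C9 and a double bond to N2, and N2 carries the pentafluorobenzoyl group. C9 is attached to C6, which has a methyl group and a double bond to the other methylene end, C1. Reading across to the product, C1-N2 forms, C9-S3 breaks, C1-C6 and N2-S3 drop to single bonds and C6-C9 rises to a double bond. S3 stays on N2 and keeps its methyl group.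

For a chemist planning this rearrangement, the saddle point between those two structures is the thing to ask about. The saddle point and the minima on both sides were optimised at B3LYP-D3(BJ)/def2-SVP, and every other level in this account is a single point on those structures. How high is the saddle point? How far does that number shift when the level changes and the structures stay put? And what energy separates reactant and product at each level? The setting, unless another is named: electronic energy, B3LYP-D3(BJ)/def2-SVP, the gas phase, with a barrier measured from the reactant at its lowest located minimum.

Start with the shifts, each one counted from the geometry's own level. Two of the other levels share a basis set, and the opening one of this pair comes here: in electronic energy in the gas phase, the change from B3LYP-D3(BJ)/def2-SVP to B3LYP/6-31G(d)//B3LYP-D3(BJ)/def2-SVP raises the barrier, counted from the reactant at its lowest located minimum, by 4.4 kcal/mol. Its partner differs in the functional alone: in electronic energy in the gas phase, the change from B3LYP-D3(BJ)/def2-SVP to M06-2X/6-31G(d)//B3LYP-D3(BJ)/def2-SVP raises the barrier, counted from the reactant at its lowest located minimum, by 6.9 kcal/mol. The remaining three levels share another basis set. With the opening one of these, in electronic energy in the gas phase, the change from B3LYP-D3(BJ)/def2-SVP to PBE0-D3(BJ)/def2-TZVP//B3LYP-D3(BJ)/def2-SVP raises the barrier, counted from the reactant at its lowest located minimum, by 9.8 kcal/mol. For the next, in electronic energy in the gas phase, the change from B3LYP-D3(BJ)/def2-SVP to ωB97X-D/def2-TZVP//B3LYP-D3(BJ)/def2-SVP raises the barrier, counted from the reactant at its lowest located minimum, by 12.9 kcal/mol. For the closing one, in electronic energy in the gas phase, the change from B3LYP-D3(BJ)/def2-SVP to ωB97M-V/def2-TZVP//B3LYP-D3(BJ)/def2-SVP raises the barrier, counted from the reactant at its lowest located minimum, by 12.7 kcal/mol.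

Now the barriers themselves, in the same order. On the way from the allyl sulfilimine to the sulfenamide, the geometry's own level places a 13.0 kcal/mol barrier in electronic energy above the reactant at its lowest located minimum at B3LYP-D3(BJ)/def2-SVP in the gas phase. The opening level of the pair assigns the step a 17.4 kcal/mol barrier in electronic energy above the reactant at its lowest located minimum at B3LYP/6-31G(d)//B3LYP-D3(BJ)/def2-SVP in the gas phase. Its partner assigns a 19.9 kcal/mol barrier in electronic energy above the reactant at its lowest located minimum at M06-2X/6-31G(d)//B3LYP-D3(BJ)/def2-SVP in the gas phase. The trio then brings a 22.8 kcal/mol barrier in electronic energy above the reactant at its lowest located minimum at PBE0-D3(BJ)/def2-TZVP//B3LYP-D3(BJ)/def2-SVP in the gas phase. Next in that trio stands a 25.9 kcal/mol barrier in electronic energy above the reactant at its lowest located minimum at ωB97X-D/def2-TZVP//B3LYP-D3(BJ)/def2-SVP in the gas phase. Closing the list, the step has a 25.7 kcal/mol barrier in electronic energy above the reactant at its lowest located minimum at ωB97M-V/def2-TZVP//B3LYP-D3(BJ)/def2-SVP in the gas phase.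

That leaves the two ends of the step, taken level by level in the order used above. The geometry's own level assigns the step a reaction energy that comes to -29.5 kcal/mol in electronic energy between the reactant and the product, each at its lowest located minimum at B3LYP-D3(BJ)/def2-SVP in the gas phase. The pair opens with a reaction energy that comes to -23.7 kcal/mol in electronic energy between the reactant and the product, each at its lowest located minimum at B3LYP/6-31G(d)//B3LYP-D3(BJ)/def2-SVP in the gas phase. Its partner has a reaction energy that comes to -28.0 kcal/mol in electronic energy between the reactant and the product, each at its lowest located minimum at M06-2X/6-31G(d)//B3LYP-D3(BJ)/def2-SVP in the gas phase. The trio opens with a reaction energy that comes to -18.0 kcal/mol in electronic energy between the reactant and the product, each at its lowest located minimum at PBE0-D3(BJ)/def2-TZVP//B3LYP-D3(BJ)/def2-SVP in the gas phase. Next comes a reaction energy that comes to -20.6 kcal/mol in electronic energy between the reactant and the product, each at its lowest located minimum at ωB97X-D/def2-TZVP//B3LYP-D3(BJ)/def2-SVP in the gas phase. The list closes with a reaction energy that comes to -20.3 kcal/mol in electronic energy between the reactant and the product, each at its lowest located minimum at ωB97M-V/def2-TZVP//B3LYP-D3(BJ)/def2-SVP in the gas phase.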